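Let us begin at the reactant end of the path, before any bond has started to change. You have one open chain there, and the whole step as drawn is `O=C(C(F)(F)F)[C:4](/[CH:6]=[CH:8]/COC[CH:7]=[CH2:3])=[CH2:1]>>O=C(C(F)(F)F)[C:4]1=[CH:6][C@@H:8]2COC[C@H:7]2[CH2:3][CH2:1]1`. The step drawn here, read from left to right, is an intramolecular Diels-Alder reaction.

What do you look for in the reactant, `[CH2:3]=[CH:7]COC/[CH:8]=[CH:6]/[C:4](=[CH2:1])C(=O)C(F)(F)F`? Look for the conjugated part of the chain. C1, C4, C6 and C8 are four carbons in a row, with a double bond between C1 and C4 and another between C6 and C8: that is the diene, with C1 and C8 as its two ends. Where is its partner? At the other end of the chain stand C7 and C3, joined by a double bond: that is the dienophile. And what links the two? From C8 the chain runs through a methylene group, an ether oxygen and another methylene group to C7. Diene and dienophile therefore belong to one molecule, with a tether of three atoms between them.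

What sits on the reacting atoms? C1 is a methylene end, and so is C3. C4, the inner diene carbon next to C1, carries the trifluoroacetyl group: a ketone carbonyl whose carbon is bonded to C4 on one side and to a trifluoromethyl group on the other. C6, the other inner carbon, carries one hydrogen. C8 carries one hydrogen and one end of the tether, and C7 carries one hydrogen and the other end.

Which bonds change? Two bonds form. C8-C7 forms between the tethered end of the diene and the tethered carbon of the dienophile. C1-C3 forms between the two methylene ends. C4-C1 drops to a single bond, C8-C6 drops to a single bond, and C7-C3 drops to a single bond. C6-C4 rises to a double bond.

What do you have at the product end? The product, `O=C([C:4]1=[CH:6][C@@H:8]2COC[C@H:7]2[CH2:3][CH2:1]1)C(F)(F)F`, holds two rings: a six-membered all-carbon ring and a five-membered ring with the oxygen in it, and the two share one carbon-carbon bond. It has one carbon-carbon double bond, between C6 and C4, and the trifluoroacetyl group stands on C4. C8 and C7 are drawn with a defined configuration.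

Energies are electronic, at B3LYP-D3(BJ)/def2-SVP in the gas phase, counted from the minimum at the reactant end of the path; how far a bond has come means the share made of its change in Wiberg bond order between the path's two ends. The step has a barrier of 13.8 kcal/mol and a reaction energy of -39.6 kcal/mol. The saddle point in numbers: C8-C7 2.30 Å (bond order 0.26) and C1-C3 2.25 Å (bond order 0.36). 31%: so far, on the mean, the two forming bonds have come at the saddle point; over 166 steps of the class, computed alike, the median is 35%, and the middle eight tenths run from 33% to 38%: this step lies under the lower end of that span. Cut in two at their median reaction energy, -36.3 kcal/mol, these steps part so: the more downhill half has its saddle points at a median of 34%, the other half at 37%: in this class the bonds have come less far at the saddle points of the more downhill steps; this step is of the more downhill half. Its class beside two others computed alike, in the order of their median reaction energies; each gives that median and the median of how far the bonds have come at the saddle points: this step's class, 166 steps: -36.3 kcal/mol, 35%; a [2+2] cycloaddition of two ketenes to a 4-alkylidene beta-lactone (the diketene type), 251 steps: -30.8 kcal/mol, 33%; a [2+2] cycloreversion of a beta-lactone to a ketene and a carbonyl compound, 143 steps: +25.4 kcal/mol, 62%. On a next step of this step's class allow for 3 points to either side of the class's median: eight of ten or more of its steps lie within that; less far the more downhill that next step is.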